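`[H]/N=[C:6](\C)[C:8](=C)[CH:9]=[O:7]`

Four atoms carry everything here: C6, C8, C9 and O7, and at the saddle point they close into a ring of four. Let me read the step off the structures. I start from `[H]/N=[C:6](\C)[C:8](=C)[CH:9]=[O:7]`. C6 is the imine carbon and bears a methyl group. It is bonded to C8. C8 holds a terminal methylene group and the aldehyde carbon C9, and C9 is double-bonded to O7. The product is `[H]/N=[C:6](\C)[O:7][CH:9]=[C:8]=C`. There C6 sits on O7. So C6-O7 forms. C6-C8 breaks. C8-C9 rises to a double bond. C9-O7 drops to a single bond. The imine carbon has walked from carbon to oxygen, and C8 is now the middle atom of an allene. I commit to that reading: one bond made, one bond broken, two bonds changing order around the ring.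

Now the geometries. The saddle point and the minima on both sides of it were optimised at B3LYP-D3(BJ)/def2-SVP in the gas phase. The other levels are single points on those structures.

What is open? How high is the barrier at the geometry's own level? What does each of the other levels make of it? What does the step cost from end to end?

I need a convention before any energy: unless something else is named, an energy here is an electronic energy at B3LYP-D3(BJ)/def2-SVP in the gas phase, and a barrier is counted from the minimum at the reactant end of the path.

Barriers come before anything else. In the calculation, on the geometries optimised at B3LYP-D3(BJ)/def2-SVP, the saddle point's and those of the minima on both sides, the barrier in electronic energy above the minimum at the reactant end of the path in the gas phase comes to 77.7 kcal/mol at B3LYP-D3(BJ)/def2-SVP, 80.4 kcal/mol at M06-2X/def2-TZVP and 79.5 kcal/mol at ωB97M-V/def2-TZVP.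

Next, the two ends of the path. I take the levels in the same order. The geometry's own level gives a reaction energy in electronic energy between the minima at the two ends of the path at B3LYP-D3(BJ)/def2-SVP in the gas phase that comes to 30.5 kcal/mol. The second level yields a reaction energy in electronic energy between the minima at the two ends of the path at M06-2X/def2-TZVP//B3LYP-D3(BJ)/def2-SVP in the gas phase that comes to 26.8 kcal/mol. From the third level comes a reaction energy in electronic energy between the minima at the two ends of the path at ωB97M-V/def2-TZVP//B3LYP-D3(BJ)/def2-SVP in the gas phase that comes to 29.2 kcal/mol.

Last, the shifts against the geometry's own level. In electronic energy in the gas phase, the change from B3LYP-D3(BJ)/def2-SVP to M06-2X/def2-TZVP//B3LYP-D3(BJ)/def2-SVP raises the barrier, counted from the minimum at the reactant end of the path, by 2.7 kcal/mol. In electronic energy in the gas phase, the change from B3LYP-D3(BJ)/def2-SVP to ωB97M-V/def2-TZVP//B3LYP-D3(BJ)/def2-SVP raises the barrier, counted from the minimum at the reactant end of the path, by 1.8 kcal/mol.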